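Notes to self on this one step. Start with the ring of atoms in which the bonds change, and with the drawing it comes from: `CC(C)/[CH:3]=[S+:5]/[O-:4].O=C[CH:6]=[CH2:9]>>CC(C)[C@H:3]1[S:5][O:4][CH2:9][C@@H:6]1C=O`.

As drawn, from left to right, this step is a 1,3-dipolar cycloaddition of a sulfine (a thiocarbonyl oxide) to an alkene.

Now walk the ring atom by atom. At the saddle point the reacting atoms form a ring of five atoms, running C3, S5, O4, C9, C6 and closing back on C3. The transition state on this path is exo, with the aldehyde's carbonyl group s-trans to the reacting double bond C6-C9. Three of the ring atoms, C3, S5 and O4, come from the sulfine `CC(C)/[CH:3]=[S+:5]/[O-:4]`. The other two, C6 and C9, come from the alkene `O=C[CH:6]=[CH2:9]`.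

Sulfine side: C3 carries a hydrogen and an isopropyl group, and its remaining link goes to S5. S5 is drawn with the formal plus charge and O4, at the end of the chain, with the formal minus charge. C3-S5 is drawn as a double bond, S5-O4 as a single bond.

Alkene side: this is acrolein, with the carbon-carbon double bond C6-C9 and an aldehyde group on C6. C6 bears one hydrogen and the aldehyde carbon. C9 is a methylene end with two hydrogens and no substituent. The aldehyde group is attached directly to a reacting atom, but its own carbon-oxygen double bond lies outside the ring of reacting atoms and is drawn the same on both sides of the arrow.

Bookkeeping for the bonds: two bonds form. C3-C6 is a new bond joining the sulfine carbon to the alkene carbon with the aldehyde group. O4-C9 is a new bond joining the sulfine oxygen to the methylene end. C3-S5 drops to a single bond. C6-C9 drops to a single bond. S5-O4 is drawn single on both sides of the arrow.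

Then read around the product `CC(C)[C@H:3]1[S:5][O:4][CH2:9][C@@H:6]1C=O`, which carries no formal charges. C3 holds the isopropyl group and C6 the aldehyde group, and these two carbons are now neighbours, each drawn with a defined configuration. S5 stands between C3 and O4, O4 between S5 and C9, and C9 is a methylene between O4 and C6.

How far a bond has come means the share that it has made of its change in Wiberg bond order between the path's two ends; energies are electronic, at B3LYP-D3(BJ)/def2-SVP, in the gas phase, counted from the complex of the two partners. The step has a barrier of 12.3 kcal/mol and a reaction energy of -31.9 kcal/mol. The saddle point in numbers: C3-C6 2.36 Å (bond order 0.30) and O4-C9 1.95 Å (bond order 0.45). On the mean the two forming bonds have come 38% of their way at the saddle point; the 299 steps of its class computed alike show a median of 37%, eight of ten between 33% and 39%: this step lies at the upper edge of that span, within a point of its end. Up to a reaction energy of -30.6 kcal/mol, their median, these steps make up the more downhill half, with saddle points at a median of 36%; the other half at 38%: in this class the bonds have come less far at the saddle points of the more downhill steps; this step is of the more downhill half. Three classes, computed alike and ordered by their median reaction energies, each with that median and, behind it, the median of how far the bonds have come at its saddle points: a 1,3-dipolar cycloaddition of an azomethine imine to an alkene, 120 steps: -37.5 kcal/mol, 31%; this step's class, 299 steps: -30.6 kcal/mol, 37%; a Cope rearrangement, 509 steps: -2.0 kcal/mol, 49%. On a next step of this step's class allow for 4 points to either side of the class's median: eight of ten or more of its steps lie within that; less far the more downhill that next step is. The def2-SVP basis is too small for the bonds of oxidised sulfur. On the same geometries the more reliable ωB97M-V/def2-TZVP gives this step a barrier of 20.9 kcal/mol and a reaction energy of -27.0 kcal/mol. At ωB97M-V/def2-TZVP the median reaction energy for this step's class would be about -27 kcal/mol in place of -30.6 kcal/mol.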